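`CC(=O)OC[c:8]1[n:7][n:4][cH:3][n:1][n:10]1.[CH:11]#[CH:2]`

C8 of the six-membered ring carries a methylene group that bears an acetate ester, and C3 across the ring carries a hydrogen. Each of these two carbons has nitrogen on both sides: N7 and N10 next to C8, N4 and N1 next to C3. The other molecule is acetylene, with a hydrogen on each of C11 and C2. The step as drawn: `CC(=O)OC[c:8]1[n:7][n:4][cH:3][n:1][n:10]1.[CH:11]#[CH:2]>>CC(=O)OC[C@:8]12[N:7]=[N:4][C@H:3]([N:1]=[N:10]1)[CH:2]=[CH:11]2`. The step drawn here, read from left to right, is a Diels-Alder reaction of an azine with an alkyne. Two bonds form, C8-C11 and C3-C2, and these tie the two alkyne carbons to opposite corners of the ring. C11-C2 is a triple bond in the alkyne and a double bond in the product. Inside the ring, C8-N10, C8-N7, N1-C3 and N4-C3 each drop to a single bond, while N10-N1 and N7-N4 each rise to a double bond. What is new in the product is a bicyclic cage with C8 and C3 as bridgeheads, linked by three two-atom bridges, each a double bond: N7-N4, N10-N1 and C11-C2. C8 now bears N7, N10, C11 and its methylene group; C3 bears N4, N1, C2 and its hydrogen. One level throughout, B3LYP-D3(BJ)/def2-SVP, geometries and harmonic frequencies included; 298.15 K, ideal gases at 1 atm each; in this class two molecules meet at the saddle point; each barrier is taken from the separated molecules. To reach a free energy of activation the electronic barrier is corrected for zero-point energy, for thermal enthalpy and, through minus the temperature times its change, for entropy. On this step a correction of +12.6 kcal/mol links the electronic barrier, 11.2 kcal/mol, to the barrier in free energy, 23.8 kcal/mol. The entropy term alone comes to +12.4 kcal/mol: at the saddle point two molecules move as one unit, and free motion has turned into vibration. 182 steps of the class are counted: their median correction is +14.5 kcal/mol, and four of five run from +12.5 kcal/mol to +16.4 kcal/mol; this step's correction lies inside that range. An estimate for a further step of the class: its electronic barrier and 14.5 kcal/mol on top, give or take 2.0 kcal/mol; at least four counted steps in five bear that out. This step's own sum, 25.7 kcal/mol, misses the computed 23.8 kcal/mol by 1.9 kcal/mol: inside the margin.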